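`FC(F)(F)/[CH:8]=[CH:1]/[CH:2]=[O:4].C1C[CH:9]=[CH:7]1`

The bonds to be made are C8-C7 and O4-C9 in `FC(F)(F)/[CH:8]=[CH:1]/[CH:2]=[O:4].C1C[CH:9]=[CH:7]1>>FC(F)(F)[C@@H:8]1[CH:1]=[CH:2][O:4][C@H:9]2CC[C@@H:7]12`. The double bonds C8-C1, C2-O4 and C7-C9 each drop to a single bond, and C1-C2 rises to a double bond. The trifluoromethyl group stands on C8, and C7 and C9 belong to the four-membered ring of `C1=CCC1`. As drawn, from left to right, this step is a hetero-Diels-Alder reaction of a heterodiene with an alkene.

What shape do the reacting atoms take at the saddle point? They form a ring of six atoms, in an exo shape.

Where does that structure come from? The saddle point and the minima on both sides were optimised at B3LYP-D3(BJ)/def2-SVP, and each other level in this account is a single point on those structures. Two questions stay open. How high is the barrier at the geometry's own level, and what is the reaction energy there? And how far do these numbers differ at the other levels?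

The setting, unless another is named: electronic energy, B3LYP-D3(BJ)/def2-SVP, the gas phase, with a barrier measured from the separated molecules. The step faces a barrier of 12.0 kcal/mol at B3LYP-D3(BJ)/def2-SVP in the gas phase, in electronic energy, above the separated molecules. Between the two sides the calculation finds a reaction energy of -42.6 kcal/mol at B3LYP-D3(BJ)/def2-SVP in the gas phase, in electronic energy, between the separate, relaxed molecules of the two sides.

The next question keeps the basis set and turns to B3LYP/def2-SVP: what do single points there give? The saddle point comes out with a barrier of 20.0 kcal/mol at B3LYP/def2-SVP//B3LYP-D3(BJ)/def2-SVP in the gas phase, in electronic energy, above the separated molecules. For the two sides, these single points yield a reaction energy of -34.5 kcal/mol at B3LYP/def2-SVP//B3LYP-D3(BJ)/def2-SVP in the gas phase, in electronic energy, between the separate, relaxed molecules of the two sides. Going from B3LYP-D3(BJ)/def2-SVP to B3LYP/def2-SVP//B3LYP-D3(BJ)/def2-SVP, in electronic energy in the gas phase, raises the barrier, counted from the separated molecules, by 8.0 kcal/mol.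

Then the basis set changes: what does B3LYP-D3(BJ)/def2-TZVP give on those structures? Here the step has a barrier of 17.0 kcal/mol at B3LYP-D3(BJ)/def2-TZVP//B3LYP-D3(BJ)/def2-SVP in the gas phase, in electronic energy, above the separated molecules. The two sides are separated by a reaction energy of -34.2 kcal/mol at B3LYP-D3(BJ)/def2-TZVP//B3LYP-D3(BJ)/def2-SVP in the gas phase, in electronic energy, between the separate, relaxed molecules of the two sides. Going from B3LYP-D3(BJ)/def2-SVP to B3LYP-D3(BJ)/def2-TZVP//B3LYP-D3(BJ)/def2-SVP, in electronic energy in the gas phase, raises the barrier, counted from the separated molecules, by 5.0 kcal/mol.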